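`C[C:9](=[O:3])[NH:8][CH2:7]O`

How far apart do the two computed barriers of this step lie, and what should I allow for on the next step of its kind?

Start with the drawing, where a methyl group sits on the carbonyl carbon C9 and a hydroxyl group sits on C7: `C[C:9](=[O:3])[NH:8][CH2:7]O>>[H]/[N:8]=[C:9](\C)[O:3][CH2:7]O`. A carbon-oxygen bond forms, a carbon-nitrogen bond breaks, a carbon-nitrogen single bond becomes a double bond and a carbon-oxygen double bond becomes a single bond: this pattern the step shares with the other members of its class, steps that start from one molecule, all from two public data sets, all recomputed alike. The sorting looks at the changing bonds and at which of them share an atom, at nothing beyond in the molecule; the members hold up to 10 non-hydrogen atoms.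

Let us take the molecule atom by atom. The reactant is an amide: C9 carries the methyl group, a double bond to O3 and a single bond to N8. N8 bears one hydrogen and the methylene carbon C7, which carries the hydroxyl group and two hydrogens. The methylene carbon is handed over from nitrogen to oxygen: C7-N8 breaks and C7-O3 forms. In the same step, C9-N8 rises to a double bond and C9-O3 drops to a single bond. At the saddle point, O3, C9, N8 and C7 make up a ring of four atoms. The product is an imidate: O3 now links C9 to C7, and N8 bears its hydrogen and a double bond to C9.

Gas phase, electronic energies, barriers from the minimum at the reactant end of the path; the geometries come from B3LYP-D3(BJ)/def2-SVP. This step's barrier reads 64.3 kcal/mol at B3LYP/def2-SVP and 64.2 kcal/mol at B3LYP-D3(BJ)/def2-SVP, a move by -0.1 kcal/mol. Eight of ten of the 122 steps of its class computed alike show a move between -0.5 kcal/mol and +1.0 kcal/mol, with a median of +0.3 kcal/mol: this step lies inside that span. In the median the class hardly moves, by +0.3 kcal/mol: what matters is the allowance; for a next step computed alike expect the barrier at B3LYP-D3(BJ)/def2-SVP within 0.8 kcal/mol of its barrier at B3LYP/def2-SVP plus the class's median: the sum lay that near in eight of ten or more of the steps counted. Left as it stands, this step's 64.3 kcal/mol at B3LYP/def2-SVP lies 0.1 kcal/mol from its barrier at B3LYP-D3(BJ)/def2-SVP; with the median added the sum reads 64.6 kcal/mol and misses by 0.4 kcal/mol: within the allowance; on this step the median added makes the miss larger, not smaller. This step belongs to the 122 steps counted.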